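`C[N:5]1[C:4](=O)C[C:2](O)=[CH:3]1`

A methyl group sits on N5, a carbonyl oxygen on C4, a hydroxyl group on C2 and one hydrogen on C3, in the step `C[N:5]1[C:4](=O)C[C:2](O)=[CH:3]1>>C/[N:5]=[CH:3]/[C:2]1(O)C[C:4]1=O`. What is called its class here: steps of two public data sets, computed anew, whose bonds form, break and change in order between the same elements and in the same pattern as this one's. The reactant is a five-membered lactam ring built from N5, C4, a methylene carbon, C2 and C3. N5 carries three bonds to carbon: one to its methyl group, one to the carbonyl carbon C4 and one to C3. The methylene carbon, with its two hydrogens, links C4 to C2. C2 and C3 are joined by the one carbon-carbon double bond of the ring, and the hydroxyl group on C2 is an enol hydroxyl. Four bonds change in this step, all among the atoms N5, C4, C2 and C3. C4-C2 forms, a new bond across the ring from the carbonyl carbon to the enol carbon. N5-C4 breaks, and the amide linkage is lost. N5-C3 rises to a double bond, and C2-C3 drops to a single bond. At the saddle point the reacting atoms form a ring of four atoms. The hydrogens, the methyl group, the hydroxyl group and the carbonyl oxygen stay on their atoms as drawn. New in the product is a three-membered ring of C2, C4 and the methylene carbon, a cyclopropanone with its carbonyl at C4. C2 now bears the hydroxyl group and C3 as a side chain, and C3 is the carbon of an imine whose nitrogen, N5, keeps the methyl group. On geometries from B3LYP-D3(BJ)/def2-SVP throughout: electronic energies in the gas phase, with barriers from the minimum at the reactant end of the path. 76.3 kcal/mol at B3LYP/def2-SVP, 76.8 kcal/mol at B3LYP-D3(BJ)/def2-SVP: this step's barrier moves by +0.5 kcal/mol between the two. Among the 196 steps of its class computed alike the median move is -0.1 kcal/mol; between -1.3 kcal/mol and +0.7 kcal/mol lie eight of ten: this step lies inside that span. A small median move, -0.1 kcal/mol: what counts on a next step of this class computed alike is the allowance, 1.2 kcal/mol around the barrier at B3LYP/def2-SVP with the median added: it held in eight of ten or more of these steps. For this step too the sum came within the allowance: 76.2 kcal/mol, 0.6 kcal/mol from its barrier at B3LYP-D3(BJ)/def2-SVP; without the median added the miss is 0.5 kcal/mol; this step is itself among the 196 steps counted.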